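`O=[C:7]1[CH2:3][CH:4]=[C:6]1c1ccncc1`

Let us start with what sits where on the board. C7 carries the carbonyl oxygen. C6, right next to it, carries a pyridyl ring whose nitrogen stands opposite the point of attachment. C4 carries one hydrogen, and C3 is a methylene group with two. These four carbons close a four-membered ring, and the ring has its double bond between C4 and C6. C3 is joined to both C4 and C7, so the methylene group sits between the alkene end and the carbonyl carbon. We write the whole step on the board: `O=[C:7]1[CH2:3][CH:4]=[C:6]1c1ccncc1>>O=[C:7]=[C:6](c1ccncc1)[CH:4]=[CH2:3]`.

As drawn, from left to right, this step is an electrocyclic ring opening of a cyclobutenone to a vinylketene.

Let us compare the two sides atom by atom. On the right the ring is open. C7 stands between the oxygen and C6, which keeps its pyridyl ring, and C4 and C3 make up a vinyl group on C6. Only one bond breaks, C7-C3. C7-C6 rises to a double bond, C4-C3 rises to a double bond, and C6-C4 drops to a single bond. No new bond forms between atoms that were apart on the left.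

What should we look for from the structures alone? The forecaster reasoned that four electrons would shift around the ring in a single cyclic array. It expected one concerted motion with no intermediate and no second event along the way. The forecaster argued that the pyridyl ring on C6 would spread the electron density developing there and so lower the barrier. It thought the carbonyl group on C7 would help in the same direction. The forecaster reasoned that opening the four-membered ring would push the step forward. It expected that push to be partly offset by trading a carbon-carbon single bond for the comparatively weak extra bond of a ketene. The step should then be close to thermoneutral or mildly uphill. The forecaster concluded that with such a balance the transition state should sit roughly midway.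

Now we walk the path, and two questions go with us: where the saddle point lies, and what its height is. Some ground rules come before any number. Unless something else is named, an energy here is an electronic energy at B3LYP-D3(BJ)/def2-SVP in the gas phase, and a barrier is counted from the minimum at the reactant end of the path. The charges are IAO charges and the bond orders are of Wiberg's kind, in the IAO basis.

The thing to look at is the breaking bond, C7-C3, and how far its two carbons stand apart. 51% into the stretch of the path in which the bonds change, the electronic energy at B3LYP-D3(BJ)/def2-SVP in the gas phase stands at 25.7 kcal/mol above the minimum at the reactant end of the path; C7-C3 is 2.07 Å long (bond order 0.47).

Where on the path does the saddle point lie? The transition state comes at 53% of the stretch of the path in which the bonds change, and C7-C3 is half changed at 50% of that stretch.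

Now for the height of that saddle point. The calculation gives a barrier of 25.7 kcal/mol in electronic energy above the minimum at the reactant end of the path at B3LYP-D3(BJ)/def2-SVP in the gas phase. Right beside that comes a barrier of 28.3 kcal/mol in electronic energy above the minimum at the reactant end of the path at ωB97M-V/def2-TZVP//B3LYP-D3(BJ)/def2-SVP in the gas phase.

The blind forecast of 29.0 kcal/mol for the barrier in electronic energy above the minimum at the reactant end of the path at B3LYP-D3(BJ)/def2-SVP in the gas phase came out 3.3 kcal/mol too high. On the location of the saddle point, the blind forecast that the transition state would be central holds: judged by how far the bond changes have come, the transition state is central. The forecast that the path would run in one stage holds: the path has a single stage.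

Past the saddle point, toward the product side, we read the same pair of carbons again. 95% into the stretch of the path in which the bonds change, the electronic energy at B3LYP-D3(BJ)/def2-SVP in the gas phase stands at 12.1 kcal/mol above the minimum at the reactant end of the path; C7-C3 is 2.43 Å long (bond order 0.11). The point at 95% of that stretch is not the path's end: its energy stands 11.8 kcal/mol above the minimum at the product end of the path. The step carries a 0.3 kcal/mol reaction energy in electronic energy between the minima at the two ends of the path at B3LYP-D3(BJ)/def2-SVP in the gas phase.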